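Look at the drawing with me before anything else: `C[n:7]1[n:3][c:5](-c2cccc(F)c2)[o:9][c:2]1=O>>C[N-:7][N+:3]#[C:5]c1cccc(F)c1.O=[C:2]=[O:9]`. What sits on or next to the reacting atoms? N7 carries a methyl group. C2 carries an exocyclic carbonyl oxygen, and it is bonded to both N7 and O9. C5 carries a phenyl ring, and that phenyl ring has a fluorine at its meta position. N3 bears no substituent at all; its neighbours are N7 and C5. O9 stands between C5 and C2. Follow those links round and you have walked a five-membered ring: N7, N3, C5, O9, C2, with the two nitrogens side by side.

The step drawn here, read from left to right, is a loss of carbon dioxide from a 1,3,4-oxadiazol-2(3H)-one to a nitrile imine.

What does that mean bond by bond? Two bonds break, C5-O9 and N7-C2, and both are bonds of the ring. Does any new link between atoms appear? None does: each pair of atoms bonded in the products is already bonded in `C[n:7]1[n:3][c:5](-c2cccc(F)c2)[o:9][c:2]1=O`. Take the small fragment. C2 and O9 stay joined, C2 keeps its carbonyl oxygen, and C2-O9 rises to a double bond, which gives `O=C=O`. Now the large fragment, `C[N-:7][N+:3]#[C:5]c1cccc(F)c1`. It keeps the chain of N7, N3 and C5, open now, with the methyl group still on N7 and the fluorinated phenyl ring still on C5. Which atoms carry the formal charges? As drawn, N7 carries the minus charge and N3 the plus charge. C5-N3 appears in this fragment as a triple bond, and C5 is now the carbon end of the chain, bonded to N3 and to the phenyl ring. The reactant has no formal charges as drawn, and the open product has two of opposite sign, on neighbouring nitrogens. The ring of five atoms exists in neither product, while the phenyl ring stands unchanged on C5. Where do you look next? You have two breaking bonds in this step. How far has each come at the saddle point, how does that go with the reaction energy, and where does this step stand among others of its class?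

A bond's progress is the share made of its change in Wiberg bond order from end to end of the path; the energies, electronic, in the gas phase, at B3LYP-D3(BJ)/def2-SVP, count from the minimum at the reactant end of the path. 55.3 kcal/mol is the barrier, +43.0 kcal/mol the reaction energy. The saddle point in numbers: C5-O9 2.47 Å (bond order 0.12) and N7-C2 1.66 Å (bond order 0.62). There the two breaking bonds have come 68% of their way on the mean; in its class, 89 steps computed alike, the median is 70% and eight of ten lie between 68% and 70%: this step lies at the lower edge of that span, within a point of its end. These steps split at their median reaction energy, +38.3 kcal/mol: the less uphill half has its saddle points at a median of 70%, the other half at 69%: within a point of each other: in this class the two halves do not part; this step is of the more uphill half. Its class beside two others computed alike, in the order of their median reaction energies; each gives that median and the median of how far the bonds have come at the saddle points: 47 steps of the kind a 1,3-dipolar cycloaddition of a nitrile imine to a nitrile: -78.0 kcal/mol, 17%; 1,479 steps of the kind a 1,3-dipolar cycloaddition of a nitrile oxide to an alkene: -34.6 kcal/mol, 26%; this step's own class, 89 steps: +38.3 kcal/mol, 70%. In 99 of every 100 steps of this step's class the bond that stands in C5-O9's place is further along at the saddle point than the one in N7-C2's, in 0 the other way round; in 1 the two are level or no call can be made; in this step C5-O9 is the further along. In this step's class the bonds have come within 2 points of the class's median in eight of ten or more of the steps: so much to allow for on a next step of the class. At the more reliable ωB97M-V/def2-TZVP the median reaction energy for the 1,3-dipolar cycloaddition of a nitrile oxide to an alkene would be about -45 kcal/mol in place of -34.6 kcal/mol.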